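At the reactant end of the path no bond has started to change, and all there is to go on is the drawing. The reaction as drawn is `C=[C:9](C)[C:3](=[O:5])[C:4](=O)O>>[O+:5]#[C-:3].C=[C:9](C)[C:4](=O)O`. What does that drawing commit us to? C3 carries the double bond to O5 and stands between two carbons: C9, which bears a methyl group and a methylene end, and C4, the carbon of the carboxylic acid group. On the right of the arrow, C3 and O5 have left as carbon monoxide and the acid group is bonded directly to C9. So the structures alone demand three things: C3-C9 breaks, C3-C4 breaks, and C4-C9 forms, a new bond between two atoms that on the left are both neighbours of C3. The fourth bond on the list is C3-O5, drawn double on the left and triple on the right.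

That much is bookkeeping. What has to be known beyond it? Where on the path does the transition state lie? Do the bonds change together or one after the other? How high is the barrier, and does a second method give the same height? What separates the two ends of the path in energy?

Each answer needs its terms fixed. Barriers are counted from the minimum at the reactant end of the path; unless something else is named they are given in electronic energy, in the gas phase, at B3LYP-D3(BJ)/def2-SVP. Likewise, by bond order is meant the Wiberg bond order in the IAO basis, by charge the IAO charge.

The atoms to watch are C3, C4 and C9, with the three distances among them. 3% into the stretch of the path in which the bonds change, the electronic energy at B3LYP-D3(BJ)/def2-SVP in the gas phase stands at 20.5 kcal/mol above the minimum at the reactant end of the path; C4-C9 is 2.28 Å long (bond order 0.04), C3-C4 is 1.51 Å long (0.89), C3-C9 is 1.54 Å long (0.91).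

Next the saddle point has to be located. The transition state lies at 44% of the stretch of the path in which the bonds change. How far have the bond changes come by then? Judged by how far the bond changes have come, the transition state is early. And what do the three distances look like at that point? 44% into the stretch of the path in which the bonds change, the electronic energy at B3LYP-D3(BJ)/def2-SVP in the gas phase stands at 71.7 kcal/mol above the minimum at the reactant end of the path; C4-C9 is 1.89 Å long (bond order 0.44), C3-C4 is 1.45 Å long (0.98), C3-C9 is 2.05 Å long (0.34).

One method's height is one opinion, and a second belongs beside it. The climb comes out as a barrier of 71.7 kcal/mol in electronic energy above the minimum at the reactant end of the path at B3LYP-D3(BJ)/def2-SVP in the gas phase, set beside a barrier of 71.2 kcal/mol in electronic energy above the minimum at the reactant end of the path at ωB97M-V/def2-TZVP//B3LYP-D3(BJ)/def2-SVP in the gas phase.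

Now the sequence. Along the path C3-C9 changes before C3-C4, and along the path C3-C4 lags behind C4-C9. Where, then, does each bond stand on the stretch? C3-C9 reaches half of its change at 34% of the stretch of the path in which the bonds change; C4-C9 reaches half of its change at 47% of that stretch; C3-C4 reaches half of its change at 73% of that stretch. Is there a resting place for the atoms on the way? The path runs in one stage.

At the next point to inspect, what still ties C3 to the rest of the molecule? 99% into the stretch of the path in which the bonds change, the electronic energy at B3LYP-D3(BJ)/def2-SVP in the gas phase stands at 19.4 kcal/mol above the minimum at the reactant end of the path; C4-C9 is 1.52 Å long (bond order 0.96), C3-C4 is 2.24 Å long (0.09), C3-C9 is 2.61 Å long (0.02).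

At 99% of that stretch the path is not yet at its end: the energy there lies 16.8 kcal/mol above the minimum at the product end of the path. The path as a whole carries a 2.6 kcal/mol reaction energy in electronic energy between the minima at the two ends of the path at B3LYP-D3(BJ)/def2-SVP in the gas phase. This step's reaction energy is better taken from ωB97M-V/def2-TZVP, which on the same geometries gives -3.7 kcal/mol. In electronic energy the step is therefore downhill, not uphill.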